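How high is the barrier of this step, and where is that barrier counted from?

Start with what is drawn: `C=C/[CH:5]=[N+:9](/C)[O-:1].FC(F)[C:4]1=[CH:6]CCC1>>C=C[C@@H:5]1[N:9](C)[O:1][C@H:6]2CCC[C@@:4]12C(F)F`. On C5 sits a vinyl group, and its neighbour N9 carries a methyl group and O1. On C4 sits a difluoromethyl group. C4 belongs to a five-membered ring and is double-bonded to C6, which holds one hydrogen. Two bonds form, C5-C4 and O1-C6. C5-N9 drops to a single bond, and C4-C6 drops to a single bond. The new ring holds C5, N9, O1, C6 and C4.

The step drawn here, read from left to right, is a 1,3-dipolar cycloaddition of a nitrone to an alkene. The ring that holds the reacting double bond sits under the dipole's middle atom, and the group on that ring's reacting carbon points away from that atom.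

What might one say from the drawing alone? The forecaster thought the vinyl group would leave the barrier near that of a simple nitrone. The forecaster judged that the difluoromethyl group beside the forming bond would raise the barrier somewhat. The forecaster reasoned that trading two pi bonds for two sigma bonds would make the step clearly downhill. It also expected the quaternary centre and the lost vinyl conjugation to reduce that gain.

Before any number, let us agree on what is being counted. Here is the convention for all that comes: unless something else is named, barriers are counted from the separated molecules and given in electronic energy, in the gas phase, at ωB97M-V/def2-TZVP//B3LYP-D3(BJ)/def2-SVP. The calculation then gives an 18.5 kcal/mol barrier at ωB97M-V/def2-TZVP//B3LYP-D3(BJ)/def2-SVP in the gas phase, in electronic energy, above the separated molecules. The blind forecast of 16.0 kcal/mol for the barrier in electronic energy above the separated molecules at ωB97M-V/def2-TZVP//B3LYP-D3(BJ)/def2-SVP in the gas phase came out 2.5 kcal/mol too low.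

That is one zero, and there is a second one. At the reactant end of the path the two partners sit together as a complex. From there the climb comes out as a 25.7 kcal/mol barrier at ωB97M-V/def2-TZVP//B3LYP-D3(BJ)/def2-SVP in the gas phase, in electronic energy, above the complex of the two partners. The method of the geometries can be asked about the same two zeros. Counted from the complex of the two partners the barrier in electronic energy at B3LYP-D3(BJ)/def2-SVP in the gas phase is 10.2 kcal/mol higher than counted from the separated molecules. One caution: in a basis of this size each partner borrows the other's basis functions once the two are close, which lowers the complex and the transition state by a few kcal/mol against the separated molecules (basis-set superposition).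

Now keep the geometries and change the method. On the geometries optimised at B3LYP-D3(BJ)/def2-SVP, the saddle point's and those of the minima on both sides, the barrier in electronic energy above the separated molecules in the gas phase comes to 12.9 kcal/mol at B3LYP-D3(BJ)/def2-SVP, 24.6 kcal/mol at B3LYP/6-31G(d), 12.9 kcal/mol at B3LYP-D3(BJ)/6-31G(d), 18.7 kcal/mol at ωB97X-D/6-311+G(d,p) and 18.5 kcal/mol at ωB97M-V/def2-TZVP. Each of the others can be held against the first entry, the method that produced the geometries. Take the second entry in that list. From B3LYP-D3(BJ)/def2-SVP to B3LYP/6-31G(d)//B3LYP-D3(BJ)/def2-SVP the barrier, counted from the separated molecules, rises by 11.7 kcal/mol; both barriers are in electronic energy in the gas phase. For the third entry, from B3LYP-D3(BJ)/def2-SVP to B3LYP-D3(BJ)/6-31G(d)//B3LYP-D3(BJ)/def2-SVP the barrier, counted from the separated molecules, moves by 0.0 kcal/mol: the two values count as about the same; both barriers are in electronic energy in the gas phase. For the fourth, from B3LYP-D3(BJ)/def2-SVP to ωB97X-D/6-311+G(d,p)//B3LYP-D3(BJ)/def2-SVP the barrier, counted from the separated molecules, rises by 5.8 kcal/mol; both barriers are in electronic energy in the gas phase.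

Where does the step lead once the saddle point is passed? The step has a -31.4 kcal/mol reaction energy at ωB97M-V/def2-TZVP//B3LYP-D3(BJ)/def2-SVP in the gas phase, in electronic energy, between the separate, relaxed molecules of the two sides. For this quantity, the blind forecast of -26.0 kcal/mol for the reaction energy in electronic energy between the separate, relaxed molecules of the two sides at ωB97M-V/def2-TZVP//B3LYP-D3(BJ)/def2-SVP in the gas phase came out 5.4 kcal/mol too high. The path has a -19.9 kcal/mol reaction energy at ωB97M-V/def2-TZVP//B3LYP-D3(BJ)/def2-SVP in the gas phase, in electronic energy, between the minima at the two ends of the path. A second method has a -11.7 kcal/mol reaction energy at B3LYP-D3(BJ)/def2-SVP in the gas phase, in electronic energy, between the minima at the two ends of the path.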